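`[H]/N=[C:5](\[O:8]O)[NH:2][C:7](C)=O`

Three bonds carry this step. C7-O8 forms, N2-C7 breaks, and C5-O8 breaks. The starting molecule is `[H]/N=[C:5](\[O:8]O)[NH:2][C:7](C)=O`. In it C5 holds the hydroperoxy oxygen O8 and the nitrogen N2, and N2 in turn holds the acetyl carbon C7.

What comes out of these changes? The acetyl carbon passes from nitrogen to oxygen, and the molecule parts into `C[C:7](=O)[O:8]O` and `N=[C:5]=[NH:2]`. In the drawn structures N2-C5 rises to a double bond.

Which atoms have to meet at the saddle point? They are N2, C5, O8 and C7. At the transition state the reacting atoms form a ring of four atoms.

Where do the structures come from? The saddle point and the minima on both sides were optimised at B3LYP-D3(BJ)/def2-SVP, and every other level named below is a single point on those structures. On the convention for the energies: barriers are counted from the minimum at the reactant end of the path; unless something else is named they are given in electronic energy, in the gas phase, at B3LYP-D3(BJ)/def2-SVP.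

How much does the barrier of this step differ once the level is changed? The three other levels are taken in turn.

What does the same level bring when its dispersion term is left out? Here going from B3LYP-D3(BJ)/def2-SVP to B3LYP/def2-SVP//B3LYP-D3(BJ)/def2-SVP, in electronic energy in the gas phase, moves the barrier, counted from the minimum at the reactant end of the path, by 0.0 kcal/mol, which counts as about the same.

What about the next level, with another basis set as well? In this case going from B3LYP-D3(BJ)/def2-SVP to M06-2X/def2-TZVP//B3LYP-D3(BJ)/def2-SVP, in electronic energy in the gas phase, raises the barrier, counted from the minimum at the reactant end of the path, by 1.9 kcal/mol.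

And the remaining level? For it, going from B3LYP-D3(BJ)/def2-SVP to ωB97M-V/def2-TZVP//B3LYP-D3(BJ)/def2-SVP, in electronic energy in the gas phase, moves the barrier, counted from the minimum at the reactant end of the path, by 0.0 kcal/mol, which counts as about the same.

How high, then, is the barrier itself at each of the four? In the same order, with the saddle point and the minima on both sides kept as optimised at B3LYP-D3(BJ)/def2-SVP, the barrier in electronic energy above the minimum at the reactant end of the path in the gas phase comes to 49.3 kcal/mol at B3LYP-D3(BJ)/def2-SVP, 49.3 kcal/mol at B3LYP/def2-SVP, 51.3 kcal/mol at M06-2X/def2-TZVP and 49.3 kcal/mol at ωB97M-V/def2-TZVP.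

How do the two ends of the path stand to each other? The geometry's own level yields a reaction energy in electronic energy between the minima at the two ends of the path at B3LYP-D3(BJ)/def2-SVP in the gas phase that comes to 6.3 kcal/mol. The single points then give a reaction energy in electronic energy between the minima at the two ends of the path at B3LYP/def2-SVP//B3LYP-D3(BJ)/def2-SVP in the gas phase that comes to 5.4 kcal/mol. Next comes a reaction energy in electronic energy between the minima at the two ends of the path at M06-2X/def2-TZVP//B3LYP-D3(BJ)/def2-SVP in the gas phase that comes to 4.3 kcal/mol. The list closes with a reaction energy in electronic energy between the minima at the two ends of the path at ωB97M-V/def2-TZVP//B3LYP-D3(BJ)/def2-SVP in the gas phase that comes to 4.1 kcal/mol.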